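`[H]/N=[C:1](\[CH:7]=[O:5])[C:8](N)=O`

On the drawn reactant, C1 is an imine carbon with a nitrogen that carries one hydrogen. Next to C1 sit two carbonyl groups. One is the aldehyde group of C7 and O5. The other is the amide group on C8, which has its own oxygen and an amino group. The reaction as drawn is `[H]/N=[C:1](\[CH:7]=[O:5])[C:8](N)=O>>N=[C:1]=[CH:7][O:5][C:8](N)=O`. In the drawn product, C1 has double bonds to its nitrogen and to C7, and O5 links C7 to C8. The amide group has moved from carbon to oxygen: C8-O5 forms and C8-C1 breaks. C1-C7 rises to a double bond and C7-O5 drops to a single bond. At the transition state the reacting atoms form a ring of four atoms.

From the structures one would expect O5 with its lone pairs to be the nucleophilic end and C8 to be the carbonyl carbon it attacks. The forecaster pictured C8-O5 building while C8-C1 stayed intact, and it expected C8-C1 to break only after that. It expected two stages along the path, attack and then carbon-carbon cleavage. The forecaster judged that the transition state would be late because the product would be high in energy. The forecaster reasoned that the four-membered arrangement and the weak nucleophile would add to the barrier.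

Now follow the path from the reactant end. Throughout, barriers are counted from the minimum at the reactant end of the path; unless something else is named they are given in electronic energy, in the gas phase, at B3LYP-D3(BJ)/def2-SVP. Likewise, by bond order is meant the Wiberg bond order in the IAO basis, by charge the IAO charge.

Start with the contacts of C8 to O5 and to C1: at 2% of the stretch of the path in which the bonds change the electronic energy at B3LYP-D3(BJ)/def2-SVP in the gas phase is 19.3 kcal/mol above the minimum at the reactant end of the path, with C8-O5 at 2.33 Å (bond order 0.02), C8-C1 at 1.63 Å (0.84). Back at the same two contacts, at 49% of that stretch the energy is 69.3 kcal/mol, with C8-O5 at 1.90 Å (bond order 0.27), C8-C1 at 2.05 Å (0.49). At 49% of that stretch the path is not yet at its end: the energy there lies 57.3 kcal/mol above the minimum at the product end of the path. The calculation finds a reaction energy of 12.0 kcal/mol in electronic energy between the minima at the two ends of the path at B3LYP-D3(BJ)/def2-SVP in the gas phase.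

Where does the transition state lie? The transition state lies at 59% of the stretch of the path in which the bonds change. The blind forecast that the transition state would be late does not hold: the two forming and breaking bonds have made 56% of their change in bond order at the transition state, on average: by that measure (under 40% early, over 60% late) it is central; where it lies on the way, in per cent of the stretch, is another measure.

Do the bonds change together or one after the other? C8-O5 is half changed at 62% of the stretch of the path in which the bonds change, and C8-C1 is half changed at 50% of that stretch. On the sequence, the blind forecast that C8-O5 would change before C8-C1 along the path has the numbers leaning against it: they put C8-C1 ahead, though not by enough on every measure for a firm call. The forecast that the path would run in two stages does not hold: along the path the bonds change in one stage.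

How high is the transition state? A second calculation gives a barrier in electronic energy above the minimum at the reactant end of the path at ωB97M-V/def2-TZVP//B3LYP-D3(BJ)/def2-SVP in the gas phase that comes to 77.6 kcal/mol. The path itself shows a barrier in electronic energy above the minimum at the reactant end of the path at B3LYP-D3(BJ)/def2-SVP in the gas phase that comes to 74.5 kcal/mol. The blind forecast of 45.0 kcal/mol for the barrier in electronic energy above the minimum at the reactant end of the path at B3LYP-D3(BJ)/def2-SVP in the gas phase was 29.5 kcal/mol too low.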